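Start with the frontier orbitals of the two molecules in this reaction: `COC(=O)[C:2]#[N+:4][S-:9].C/[CH:8]=[N:3]/C>>COC(=O)[C:2]1=[N:4][S:9][C@@H:8](C)[N:3]1C`. Partner A is `COC(=O)[C:2]#[N+:4][S-:9]`, which bears C2, N4 and S9, and partner B is `C/[CH:8]=[N:3]/C`, which bears N3 and C8. The calculation places the HOMO of partner A at -6.5 eV at B3LYP-D3(BJ)/def2-SVP and the LUMO of partner A at -2.4 eV at B3LYP-D3(BJ)/def2-SVP. Partner B has the HOMO of partner B at -6.7 eV at B3LYP-D3(BJ)/def2-SVP and the LUMO of partner B at 0.1 eV at B3LYP-D3(BJ)/def2-SVP. Which filled orbital sits closer to the other molecule's empty one? The gap from the HOMO of partner B to the LUMO of partner A at B3LYP-D3(BJ)/def2-SVP, 4.3 eV, is smaller than the gap from the HOMO of partner A to the LUMO of partner B at B3LYP-D3(BJ)/def2-SVP, 6.6 eV.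

The step drawn here, read from left to right, is a 1,3-dipolar cycloaddition of a nitrile sulfide to an imine.

Now read the drawing. Two bonds form, C2-N3 and S9-C8, and the product is drawn with a five-membered ring. C2-N4 drops to a double bond and N3-C8 drops to a single bond. C2 carries the ester group, while N3 and C8 each carry a methyl group. In partner A, N4 has the formal positive charge and S9 the formal negative one. That leaves some plain questions. Do the two new bonds grow at the same pace, or does one get going ahead of the other? Which way does charge move? What does it cost to bend each partner into shape, and how high is the climb?

Take the geometry. The saddle point shows C2-N3 at 2.04 Å and S9-C8 at 3.25 Å at the transition state. The finished ring has C2-N3 at 1.39 Å at the product end of the path and S9-C8 at 1.87 Å. To put figures on the bonding, charges are IAO charges and bond orders are Wiberg bond orders in the IAO basis, at B3LYP-D3(BJ)/def2-SVP. Which of the two new bonds has come further? The forming bonds stand at a C2-N3 bond order of 0.30 at the transition state and an S9-C8 bond order of 0.08. C2-N3 has covered 26% of the way to its product bond order, and S9-C8 has covered 8% of the way to its product bond order. At the transition state, S9-C8 is less advanced than C2-N3. The two forming bonds have made 17% of their change in bond order on average at the transition state, and the transition state is early.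

Next, the direction of electron flow. Partner B has given up 0.19 e of charge at the transition state, and partner A has taken up 0.19 e of charge at the transition state.

Energies come next, and unless something else is named, barriers are counted from the separated molecules and given in enthalpy, in the gas phase, at ωB97M-V/def2-TZVP//B3LYP-D3(BJ)/def2-SVP. On the cost of bending the partners, the electronic distortion energy of partner B at B3LYP-D3(BJ)/def2-SVP in the gas phase, 1.0 kcal/mol, is smaller than that of partner A, 9.9 kcal/mol. Set against that cost, the calculation finds an electronic interaction energy of -13.5 kcal/mol between the two distorted partners at the transition state at B3LYP-D3(BJ)/def2-SVP in the gas phase. How high is the climb itself? The step needs a barrier of 2.0 kcal/mol above the separated molecules, in enthalpy at ωB97M-V/def2-TZVP//B3LYP-D3(BJ)/def2-SVP in the gas phase. Where does it end? The ring product lies at the close of the path, with a -47.9 kcal/mol reaction energy between the separate, relaxed molecules of the two sides, in enthalpy at ωB97M-V/def2-TZVP//B3LYP-D3(BJ)/def2-SVP in the gas phase.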